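In `CCC(=O)[C:1]1=[CH:9][CH:7]=[CH:6][C@:4]1(C)[CH:8]=O>>CCC(=O)[C:1]1=[C:4](C)[C@@H:6]([CH:8]=O)[CH:7]=[CH:9]1`, the bond to be made is C8-C6 and the bond to be broken is C8-C4. As drawn, from left to right, this step is a [1,5]-sigmatropic shift of an acyl group around a cyclopentadiene ring. The reactant `CCC(=O)[C:1]1=[CH:9][CH:7]=[CH:6][C@:4]1(C)[CH:8]=O` has a five-membered carbon ring. Read around the ring, its atoms run C1, C9, C7, C6 and C4, and C4 closes back onto C1. The ring holds two double bonds, one between C1 and C9 and one between C6 and C7. C4 is the ring carbon with four single bonds: to its ring neighbours C1 and C6, to a methyl group, and to the formyl carbon C8. It is the stereocentre of the reactant. C1 bears a propanoyl group through that group's ketone carbon, and C9, C7 and C6 each bear one hydrogen. The formyl group exchanges one ring carbon for the adjacent one: C8 starts on C4 and ends on C6, and it keeps its hydrogen and its oxygen throughout. The methyl group stays on C4 and the propanoyl group stays on C1, and neither group is part of a bond that changes. Four ring bonds change their order in the same step. C4-C1 rises to a double bond. C7-C9 rises to a double bond. C6-C7 drops to a single bond. C9-C1 drops to a single bond. The product `CCC(=O)[C:1]1=[C:4](C)[C@@H:6]([CH:8]=O)[CH:7]=[CH:9]1` has its new double bonds between C4 and C1 and between C7 and C9; C6 is now its stereocentre, bearing the formyl group and a hydrogen, while C4 bears the methyl group alone. Electronic energies in the gas phase, barriers from the reactant at its lowest located minimum; both levels on geometries from B3LYP-D3(BJ)/def2-SVP. -0.2 kcal/mol: by so much this step's barrier moves from B3LYP-D3(BJ)/def2-SVP, 14.7 kcal/mol, to B3LYP-D3(BJ)/def2-TZVP, 14.5 kcal/mol. Of its class 136 steps are computed alike: for them that move has a median of +0.3 kcal/mol, and eight of ten lie between -0.4 kcal/mol and +0.8 kcal/mol: this step lies inside that span. The class's median move, +0.3 kcal/mol, is small: what counts on a next step of this class computed alike is the allowance: the barrier at B3LYP-D3(BJ)/def2-SVP with the median added came within 0.7 kcal/mol of the barrier at B3LYP-D3(BJ)/def2-TZVP in eight of ten or more of these steps. For this step the sum is 15.0 kcal/mol and the barrier at B3LYP-D3(BJ)/def2-TZVP 14.5 kcal/mol: 0.5 kcal/mol apart, within the allowance; without the median added the miss is 0.2 kcal/mol; this step is itself among the 136 steps counted.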